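`Clc1ccc(/[CH:8]=[S+:3]/[O-:5])cc1.Br[C:2]#[CH:7]`

The bonds change in a ring of five atoms: C8, S3 and O5 of one molecule, C7 and C2 of the other. The molecule that supplies the three-atom chain is `Clc1ccc(/[CH:8]=[S+:3]/[O-:5])cc1`. In it, C8 carries one hydrogen and a phenyl ring, with a chlorine para to the point of attachment, and C8 is doubly bonded to S3. S3 bears a formal positive charge and a single bond to O5, which bears a formal negative charge. The aryl group stands trans to O5 across the carbon-sulfur double bond. The other molecule is bromoethyne, `Br[C:2]#[CH:7]`: C2 bears the bromine, C7 bears the hydrogen, and a triple bond joins the two carbons.

The two ends of the chain add across the triple bond. C8-C7 forms between the two hydrogen-bearing carbons, and O5-C2 forms between the oxygen end of the chain and the brominated carbon. In the same step, C8-S3 drops to a single bond and C7-C2 drops to a double bond. The formal charges on sulfur and oxygen are gone in the drawn product.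

The product, `Clc1ccc([C@H:8]2[S:3][O:5][C:2](Br)=[CH:7]2)cc1`, is a neutral five-membered ring that holds one sulfur, one oxygen and three carbons. S3 lies in the ring between O5 and C8. The bromine ends up on C2, an alkene carbon next to O5, and C7, the other alkene carbon, keeps its hydrogen. C8 is now a saturated ring carbon that keeps its hydrogen and the aryl group, and it is a stereocentre, drawn in one configuration. The chlorine stays para on the aryl ring, outside the new ring.

For this reaction's class there is a card, counted over 44 reactions that we computed ourselves; as drawn, each is a 1,3-dipolar cycloaddition of a sulfine (a thiocarbonyl oxide) to an alkyne, and each has a path that joins its two ends; all of them are computed here along the path that bonds the substituted carbon of the alkyne to the oxygen end of the dipole, and vary in the group trans to the oxygen on the thiocarbonyl S-oxide's hydrogen-bearing carbon and in the group on the triple bond. Energies are electronic energies at ωB97M-V/def2-TZVP//B3LYP-D3(BJ)/def2-SVP in the gas phase; a barrier counts from the separated molecules. Eight of ten barriers of the card lie between 15.9 kcal/mol and 20.4 kcal/mol; the median is 17.9 kcal/mol. As an estimate for a member left out, the median of the others has a mean absolute error of 1.3 kcal/mol; for 75% of the members it lies within two kcal/mol. The card's estimate for this reaction, made without it, comes to 17.9 kcal/mol. The calculation gives a barrier of 19.3 kcal/mol. Among the card's barriers this one lies inside the span that holds eight of ten. At 1.4 kcal/mol too low, the estimate's miss is about as large as the card's mean error of 1.3 kcal/mol. At the saddle point, C8-C7 measures 2.06 Å to 2.24 Å in eight of ten of the card's reactions, 2.09 Å by the card's estimate and 2.21 Å in the calculation; O5-C2 measures 2.13 Å to 2.42 Å in eight of ten of the card's reactions, 2.36 Å by the card's estimate and 2.19 Å in the calculation. By how far its bonds have changed, this is an early transition state.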